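`O=[C:1]=[CH:2]Br.FC(F)(F)c1cccc([CH:6]=[O:5])c1>>O=[C:1]1[C@H:2](Br)[C@@H:6](c2cccc(C(F)(F)F)c2)[O:5]1`

`O=[C:1]=[CH:2]Br.FC(F)[CH:6]=[O:5]>>O=[C:1]1[C@H:2](Br)[C@@H:6](C(F)F)[O:5]1`

Each of the two reactions drawn here, read from left to right, is a [2+2] cycloaddition of a ketene with a carbonyl compound to a beta-lactone.

Same in both: the ketene partner, bromoketene, `O=[C:1]=[CH:2]Br`. C1 is the central ketene carbon, double-bonded to its oxygen and to C2; C2 carries the bromine and one hydrogen. Also the same is the reacting end of the other partner, an aldehyde: C6 is double-bonded to O5 and carries one hydrogen. Two bonds form in each reaction: C2-C6 and C1-O5. C2-C1 drops to a single bond, and so does C6-O5. No atom leaves: each product holds every atom of its two partners.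

The one change is the group on C6, bonded directly to that reacting atom, which takes on a new bond. In the 3-(trifluoromethyl)phenyl member, this group is a benzene ring joined to C6 through one ring carbon, with a trifluoromethyl group at the meta position. In the difluoromethyl member, it is a single carbon bearing two fluorines and one hydrogen.

Each product is a beta-lactone, a four-membered ring of three carbons and one oxygen. In it, C1 keeps its carbonyl oxygen and is bonded to O5, C2 bears the bromine, and C6 bears the varied group. C2 and C6 are both stereocentres, with the configurations as drawn.

The barriers are told in electronic energy, in the gas phase; both members' barriers are counted from the separated molecules; the energies at both levels rest on the geometries optimised at B3LYP-D3(BJ)/def2-SVP; two barriers that lie 1.0 kcal/mol or less apart count as too close to call.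

At B3LYP-D3(BJ)/def2-SVP, the 3-(trifluoromethyl)phenyl member has a barrier of 11.5 kcal/mol and the difluoromethyl member one of 13.2 kcal/mol, a gap of 1.7 kcal/mol with the 3-(trifluoromethyl)phenyl member as the lower.

The 3-(trifluoromethyl)phenyl member's barrier stands at 18.2 kcal/mol and the difluoromethyl member's at 17.3 kcal/mol at ωB97M-V/def2-TZVP: the two lie 0.9 kcal/mol apart, too close to call.

Going from B3LYP-D3(BJ)/def2-SVP to ωB97M-V/def2-TZVP, the barrier of the 3-(trifluoromethyl)phenyl member moves by +6.7 kcal/mol, that of the difluoromethyl member by +4.1 kcal/mol; the difluoromethyl member's barrier less the 3-(trifluoromethyl)phenyl member's makes a gap of +1.7 kcal/mol before the change and of -0.9 kcal/mol after, a move of 2.6 kcal/mol.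

Across 461 counted pairs of 357 reactions in this class, the sizes of the moves have these medians: 4.7 kcal/mol for a barrier, 0.7 kcal/mol for a gap; for eight of ten gaps the move is 1.5 kcal/mol or less; where the gap is called at B3LYP-D3(BJ)/def2-SVP, in 338 pairs, the order holds at ωB97M-V/def2-TZVP in 306, turns in 4 and is too close to call in 28; this pair is one of those counted.

Should a further pair of this class come up, the gap at ωB97M-V/def2-TZVP is usually found within 1.5 kcal/mol of the gap at B3LYP-D3(BJ)/def2-SVP; against a gap's 0.7 kcal/mol, a barrier's own median move is 4.7 kcal/mol: twice as much or more; these numbers are on the change of level alone, not on how true either level is.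

For this pair the gap's move is 2.6 kcal/mol: beyond the 1.5 kcal/mol of eight in ten; the order of the two is called at B3LYP-D3(BJ)/def2-SVP and too close to call at ωB97M-V/def2-TZVP.

How often such an estimate holds was counted on some computed cases of the class; for further cases it may hold less often.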